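In the reaction `CC[N:7]=[N+:2]=[N-:8].FC(F)(F)[C:3]#[N:5]>>CC[n:7]1[n:2][n:8][n:5][c:3]1C(F)(F)F`, an ethyl group sits on N7 and a trifluoromethyl group sits on C3. The step drawn here, read from left to right, is a 1,3-dipolar cycloaddition of an organic azide to a cyano group. The azide `CC[N:7]=[N+:2]=[N-:8]` is a chain of three nitrogen atoms: N7 is doubly bonded to N2, which carries a formal positive charge, and N2 is doubly bonded to the end atom N8, which carries a formal negative charge. The nitrile `FC(F)(F)[C:3]#[N:5]` has a carbon-nitrogen triple bond, C3-N5, and N5 bears no further group. Two bonds form between the molecules: N7-C3 joins the substituted end of the azide chain to the nitrile carbon, and N8-N5 joins its other end to the nitrile nitrogen. N2-N8 and C3-N5, drawn double and triple in the reactants, become ring bonds of the product `CC[n:7]1[n:2][n:8][n:5][c:3]1C(F)(F)F`. This product is a tetrazole, a five-membered ring of four nitrogen atoms and one carbon atom with no formal charge, in which N7 bears the ethyl group, C3 bears the trifluoromethyl group, and N5 and N8 bear no substituent. Both barriers start from the separated molecules; B3LYP-D3(BJ)/def2-SVP, gas phase, is the level of geometries, harmonic frequencies and energies alike; in this class two molecules meet at the saddle point. No vibration is ever at rest; what all of them keep at absolute zero is the zero-point energy, and its change enters the barrier. This step's correction, +0.9 kcal/mol, is the barrier with zero-point energy, 12.3 kcal/mol, less the electronic barrier, 11.4 kcal/mol. The corrections of 31 counted steps of the class have a median of +0.9 kcal/mol; four fifths lie from +0.7 kcal/mol to +1.1 kcal/mol; the step told here lies inside that range. With 0.9 kcal/mol added, the electronic barrier met the barrier with zero-point energy within 0.2 kcal/mol in at least four of five counted steps; the same serves for a further step of the class. Here: 12.3 kcal/mol by the sum, 12.3 kcal/mol by the calculation: 0.0 kcal/mol apart, inside the margin.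

How often such an estimate holds was counted on some computed cases of the class; for further cases it may hold less often.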